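In this case the forecaster had the structures, the bonds that change, the level, the medium and the question asked. It had no number from the calculation, neither an energy nor a distance. The reaction, with labels on the reacting atoms, is `C[C:4](=[O:8])[C@@:5](C1CCC1)([O-:7])[CH:6]1CCC1>>C[C@@:4]([O-:8])([C:5](C1CCC1)=[O:7])[CH:6]1CCC1`.

The step drawn here, read from left to right, is an alpha-ketol rearrangement of an alkoxide, a carbon group passing from the carbinol carbon to the carbonyl carbon.

Reading the labels, C5 bears the negatively charged oxygen O7, one cyclobutyl ring, and a second cyclobutyl ring attached through its ring carbon C6. The neighbouring atom C4 is a carbonyl carbon that carries O8 and a methyl group. On the product side C6 stands on C4, so C5-C6 breaks and C6-C4 forms. In the drawing O7-C5 rises to a double bond and C4-O8 drops to a single bond, and both four-membered rings are intact on each side.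

The forecaster reasoned that the lone pair on O7 would push electron density into C5-C6. It pictured C6 attacking the electrophilic carbonyl carbon C4 through a bridged arrangement, with C6 partially bonded to both termini. The forecaster thought the ring carbon a reasonably good migrating group, since it should stabilise partial positive character at the bridging carbon better than a methyl. The forecaster reasoned that the surrounding continuum would stabilise the localized alkoxide charge of the reactant somewhat more than the delocalized transition state, which would keep the barrier from being very low. The forecaster judged the driving force nearly symmetric, since a ketone and an alkoxide would stand on each side of the step. It expected a central transition state from that balance, with C6 roughly equidistant from C4 and C5. The breaking bond should be slightly shorter than the forming one, and both should lie in the range of a partial carbon-carbon bond.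

The first question is the height of the step, and the energies follow one convention: energies are given in free energy (harmonic, 1 M) at ωB97M-V/def2-TZVP//B3LYP-D3(BJ)/ma-def2-SVP (with p functions on hydrogen) in a conductor-like polarizable continuum model of water, unless something else is named, and a barrier is counted from the minimum at the reactant end of the path; the geometries were optimised in that medium too. The calculation gives the step a 23.8 kcal/mol barrier in free energy (harmonic, 1 M) above the minimum at the reactant end of the path at ωB97M-V/def2-TZVP//B3LYP-D3(BJ)/ma-def2-SVP (with p functions on hydrogen) in a conductor-like polarizable continuum model of water.

The blind forecast of 23.0 kcal/mol for the barrier in free energy (harmonic, 1 M) above the minimum at the reactant end of the path at ωB97M-V/def2-TZVP//B3LYP-D3(BJ)/ma-def2-SVP (with p functions on hydrogen) in a conductor-like polarizable continuum model of water was 0.8 kcal/mol too low, which counts as a hit.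

The step also carries a reaction energy in free energy (harmonic, 1 M) between the minima at the two ends of the path at ωB97M-V/def2-TZVP//B3LYP-D3(BJ)/ma-def2-SVP (with p functions on hydrogen) in a conductor-like polarizable continuum model of water that comes to 2.3 kcal/mol.

The path has a single stage.

The next question is the geometry of the saddle point, taken one bond at a time. The bond that breaks enters the path with a C5-C6 distance of 1.57 Å at the reactant end of the path, and the optimised structure of the saddle point has a C5-C6 distance of 2.13 Å at the transition state.

The forecast of 2.08 Å for C5-C6 was 0.05 Å too short, which counts as a hit.

On the forming side the path ends with a C6-C4 distance of 1.55 Å at the product end of the path, and the saddle point has a C6-C4 distance of 2.16 Å at the transition state.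

The forecast of 2.18 Å for C6-C4 was 0.02 Å too long, which counts as a hit.

C6-C4 at the transition state, 2.16 Å, and C5-C6, 2.13 Å, are about the same.

Distances alone leave open how far each bond has come, and for that question by bond order is meant the Wiberg bond order in the IAO basis, by charge the IAO charge, at B3LYP-D3(BJ)/ma-def2-SVP (with p functions on hydrogen). The two carbon-carbon bonds show a C6-C4 bond order of 0.33 at the transition state and a C5-C6 bond order of 0.34. The two carbon-oxygen bonds of the step show an O7-C5 bond order of 1.43 and a C4-O8 bond order of 1.43. Measured as progress, C6-C4 has covered 34% of the way to its product bond order, and C5-C6 has covered 63% of the way to its product bond order. On average the two forming and breaking bonds stand at 48% of their change in bond order. C5-C6 is further along than C6-C4 at the transition state, and along the path C5-C6 changes before C6-C4.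

The blind forecast that the transition state would be central holds: the saddle point is central.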